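Take `C[c:6]1[n:7][n:2](-c2ccc(C#N)cc2)[c:5](=O)[o:8]1>>C[C:6]#[N+:7][N-:2]c1ccc(C#N)cc1.O=[C:5]=[O:8]` and name the bonds that have to go: C6-O8 and N2-C5 both break, and no pair of atoms joined on the right was apart on the left. The step drawn here, read from left to right, is a loss of carbon dioxide from a 1,3,4-oxadiazol-2(3H)-one to a nitrile imine. What do you have on the left? One molecule, `C[c:6]1[n:7][n:2](-c2ccc(C#N)cc2)[c:5](=O)[o:8]1`, with a five-membered ring holding two nitrogens and one oxygen. Now look at what sits at the reacting atoms. C5 is a carbonyl carbon, with its carbonyl oxygen outside the ring. C6 carries a methyl group. N2 carries a phenyl ring, and that ring has a cyano group in the para position. What do you have on the right? Two molecules. One is `O=[C:5]=[O:8]`, built from C5, O8 and the carbonyl oxygen. O8 has lost its bond to C6, and C5 has lost its bond to N2. C5-O8 rises to a double bond, and C5 now stands between two doubly bonded oxygens. The other molecule is `C[C:6]#[N+:7][N-:2]c1ccc(C#N)cc1`, in which C6, N7 and N2 form an open chain. C6-N7, drawn double in the ring, rises to a triple bond on this side. And what about formal charges? The left side has none. On the right, N7 is drawn with a positive charge and N2 with a negative charge, and the two cancel over the molecule. The class is one in which one molecule becomes two; everything here is at B3LYP-D3(BJ)/def2-SVP in the gas phase, the geometries and harmonic frequencies too; a reaction energy here is the product side's energy less the reactant side's, taken between the separate, relaxed molecules of the two sides; 298.15 K, every species an ideal gas at 1 atm. The electronic reaction energy of this step, 42.9 kcal/mol, becomes 26.0 kcal/mol in free energy: the correction amounts to -16.9 kcal/mol. -14.3 kcal/mol is the entropy term by itself: splitting one molecule into two trades vibration for translation and rotation; zero-point energy and thermal enthalpy make up the other -2.6 kcal/mol of the correction. Leaving the class aside and counting all 8,144 computed steps in which one molecule becomes two, none larger than 24 non-hydrogen atoms, the correction has a median of -15.1 kcal/mol, and four in five lie between -17.1 kcal/mol and -13.3 kcal/mol; without a class to go by, the estimate is the electronic reaction energy less 15.1 kcal/mol, give or take 2.0 kcal/mol. The margin is too narrow for some kinds of splitting, though, which take off about 18 kcal/mol. For the 111 steps counted in this class alone the correction has a median of -16.4 kcal/mol and spans -16.9 kcal/mol to -15.7 kcal/mol in four cases of five; this step's own correction lies at the lower end of that range. The class's rule gives a further step's reaction energy in free energy as its electronic reaction energy less 16.4 kcal/mol, give or take 0.7 kcal/mol (how far that range reaches from its median); such a margin covers the correction alone and says nothing of how accurate either reaction energy is. Here the rule by the count of molecules yields 27.8 kcal/mol and the calculation 26.0 kcal/mol: a gap of 1.8 kcal/mol, inside that rule's margin of 2.0 kcal/mol. Worked with the class's median, 42.9 kcal/mol less 16.4 kcal/mol comes to 26.5 kcal/mol, 0.5 kcal/mol from the computed 26.0 kcal/mol, inside the class's margin of 0.7 kcal/mol; the nearer estimate is the class's.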